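Start with what sits on the reacting atoms. In the dipole `[CH:8]#[N+:4][O-:3]` the carbon C8 carries only a hydrogen, and O3 is the terminal oxygen with the negative formal charge. In the alkene `C[C:6](C)=[CH:5]c1ccccc1` C6 carries two methyl groups, while C5 carries a hydrogen and the phenyl ring. The product `C[C:6]1(C)[CH:8]=[N:4][O:3][C@H:5]1c1ccccc1` shows what has to happen: C8-C6 forms and O3-C5 forms, C8-N4 drops to a double bond, and C6-C5 drops to a single bond. The reacting atoms form a ring of five atoms at the saddle point, and C6 ends up bonded to four carbons.

The forecaster reasoned that C8 would have to approach over the two methyl groups on C6. The forecaster argued that the polarity of the partners should direct the carbon-carbon bond toward the benzylic carbon instead. Both effects were expected to put this barrier above that of a simple terminal alkene. For the reaction energy, the forecaster reasoned that trading two pi bonds for two sigma bonds should release a good deal of energy. It reasoned that losing the link between the double bond and the phenyl ring should take something back, and that the new quaternary carbon next to the phenyl-bearing carbon should take back some as well.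

A word on conventions: unless something else is named, an energy here is an electronic energy at ωB97M-V/def2-TZVP on geometries from B3LYP-D3(BJ)/def2-SVP in the gas phase, and a barrier is counted from the separated molecules. For the climb to the saddle point the calculation gives a barrier of 18.2 kcal/mol in electronic energy above the separated molecules at ωB97M-V/def2-TZVP//B3LYP-D3(BJ)/def2-SVP in the gas phase. The blind forecast of 16.0 kcal/mol for the barrier in electronic energy above the separated molecules at ωB97M-V/def2-TZVP//B3LYP-D3(BJ)/def2-SVP in the gas phase came out 2.2 kcal/mol too low. Across the whole step it finds a reaction energy of -47.9 kcal/mol in electronic energy between the separate, relaxed molecules of the two sides at ωB97M-V/def2-TZVP//B3LYP-D3(BJ)/def2-SVP in the gas phase. As for that energy balance, the blind forecast of -38.0 kcal/mol for the reaction energy in electronic energy between the separate, relaxed molecules of the two sides at ωB97M-V/def2-TZVP//B3LYP-D3(BJ)/def2-SVP in the gas phase came out 9.9 kcal/mol too high.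

The same saddle point carries other numbers too. The two partners form a complex on the way in, and with that as the starting point the result is a barrier of 23.0 kcal/mol in electronic energy above the complex of the two partners at ωB97M-V/def2-TZVP//B3LYP-D3(BJ)/def2-SVP in the gas phase. Then there is the choice of method: on the geometries optimised at B3LYP-D3(BJ)/def2-SVP, the saddle point's and those of the minima on both sides, the barrier in electronic energy above the separated molecules in the gas phase comes to 12.9 kcal/mol at B3LYP-D3(BJ)/def2-SVP, 18.2 kcal/mol at M06-2X/6-311+G(d,p), 17.1 kcal/mol at M06-2X/6-31G(d), 15.2 kcal/mol at PBE0-D3(BJ)/def2-TZVP and 18.2 kcal/mol at ωB97M-V/def2-TZVP.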